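Of the bonds to be made and broken in `CC(C)(C)[C:3]1=[C:10](c2ccncc2)[C:8](=[O:1])[C:4](=[O:7])[O:5]1>>CC(C)(C)[C:3]([C:10](c1ccncc1)=[C:8]=[O:1])=[O:5].[C-:4]#[O+:7]`, the drawing has none to make and two to break: O5-C4 and C4-C8. The step drawn here, read from left to right, is a loss of carbon monoxide from a furan-2,3-dione to an alpha-oxoketene. The ring of the reactant `CC(C)(C)[C:3]1=[C:10](c2ccncc2)[C:8](=[O:1])[C:4](=[O:7])[O:5]1` has five atoms, C3, C10, C8, C4 and O5, with a tert-butyl group on C3 and a pyridyl group on C10. C3 and C10 share the ring's carbon-carbon double bond, C8 carries O1 as a ketone oxygen, and C4 carries O7 as its carbonyl oxygen and is joined to the ring oxygen O5. Breaking O5-C4 and C4-C8 takes C4 and O7 out of the ring, and this fragment leaves as carbon monoxide, `[C-]#[O+]`. What remains of the ring is the open chain `CC(C)(C)[C:3](=[O:5])[C:10](=[C:8]=[O:1])c1ccncc1`: O5-C3 rises to a double bond, C10-C3 drops to a single bond, and C8-C10 rises to a double bond, while in the leaving fragment C4-O7 rises to a triple bond. The chain carries a ketone at C3 and a ketene unit made of C10, C8 and O1.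

The saddle point and the minima on both sides were optimised at B3LYP-D3(BJ)/def2-SVP, and each other level here is a single point on those structures. How high does this saddle point stand above the reactant, and how far does that number differ from level to level? What does the whole step cost at each level? For the numbers that now enter, unless something else is named, an energy here is an electronic energy at B3LYP-D3(BJ)/def2-SVP in the gas phase, and a barrier is counted from the reactant at its lowest located minimum. Keeping the structures of the saddle point and of the minima on both sides as B3LYP-D3(BJ)/def2-SVP gave them, the barrier in electronic energy above the reactant at its lowest located minimum in the gas phase is 34.0 kcal/mol at B3LYP-D3(BJ)/def2-SVP, 33.4 kcal/mol at M06-2X/6-311+G(d,p) and 33.7 kcal/mol at ωB97M-V/def2-TZVP.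

Now the reaction energies. The step as drawn comes with a reaction energy of 22.0 kcal/mol in electronic energy between the separate, relaxed molecules of the two sides at B3LYP-D3(BJ)/def2-SVP in the gas phase. Next comes a reaction energy of 14.6 kcal/mol in electronic energy between the separate, relaxed molecules of the two sides at M06-2X/6-311+G(d,p)//B3LYP-D3(BJ)/def2-SVP in the gas phase. Beside it stands a reaction energy of 16.0 kcal/mol in electronic energy between the separate, relaxed molecules of the two sides at ωB97M-V/def2-TZVP//B3LYP-D3(BJ)/def2-SVP in the gas phase.

Back to the barrier, level by level. Going from B3LYP-D3(BJ)/def2-SVP to M06-2X/6-311+G(d,p)//B3LYP-D3(BJ)/def2-SVP, in electronic energy in the gas phase, moves the barrier, counted from the reactant at its lowest located minimum, by 0.6 kcal/mol, which counts as about the same. For the remaining level, going from B3LYP-D3(BJ)/def2-SVP to ωB97M-V/def2-TZVP//B3LYP-D3(BJ)/def2-SVP, in electronic energy in the gas phase, moves the barrier, counted from the reactant at its lowest located minimum, by 0.4 kcal/mol, which counts as about the same.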